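Which atoms make up the ring in which the bonds change? The labels of the drawn step tell us: `C1CC1[N+:2](=[CH2:4])[O-:9].CC(C)OC[C:5]#[CH:8]>>CC(C)OC[C:5]1=[CH:8][O:9][N:2](C2CC2)[CH2:4]1`. At the saddle point the reacting atoms form a ring of five atoms: N2, C4, C5, C8 and O9. The step drawn here, read from left to right, is a 1,3-dipolar cycloaddition of a nitrone to an alkyne. Reading the two sides, C4-C5 forms, O9-C8 forms, C5-C8 drops from a triple to a double bond, and C4-N2 drops to a single bond. The cyclopropyl group stays on N2, and the isopropyl ether chain stays on C5.

Where does the geometry of that saddle point come from? The saddle point and the minima on both sides were optimised at B3LYP-D3(BJ)/def2-SVP, and every other level here is a single point on those geometries. How high is the barrier at the geometry's own level, and what is the reaction energy? And how far does each number differ at the other levels? These questions stay open until each number is in hand.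

Unless something else is named, barriers are counted from the separated molecules and given in electronic energy, in the gas phase, at B3LYP-D3(BJ)/def2-SVP. The optimised structures give a 6.4 kcal/mol barrier above the separated molecules, in electronic energy at B3LYP-D3(BJ)/def2-SVP in the gas phase. Beside it stands a reaction energy of -51.7 kcal/mol between the separate, relaxed molecules of the two sides, in electronic energy at B3LYP-D3(BJ)/def2-SVP in the gas phase.

What has to be known next is the number at B3LYP/def2-SVP. The single point there yields a 15.5 kcal/mol barrier above the separated molecules, in electronic energy at B3LYP/def2-SVP//B3LYP-D3(BJ)/def2-SVP in the gas phase. For the two sides it yields a reaction energy of -45.7 kcal/mol between the separate, relaxed molecules of the two sides, in electronic energy at B3LYP/def2-SVP//B3LYP-D3(BJ)/def2-SVP in the gas phase. With B3LYP-D3(BJ)/def2-SVP as the reference, B3LYP/def2-SVP//B3LYP-D3(BJ)/def2-SVP gives a barrier, counted from the separated molecules, that is 9.1 kcal/mol higher, in electronic energy in the gas phase.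

Does a change of basis set leave that number in place? The calculation puts B3LYP/6-31G(d) at a 15.0 kcal/mol barrier above the separated molecules, in electronic energy at B3LYP/6-31G(d)//B3LYP-D3(BJ)/def2-SVP in the gas phase. Its partner is a reaction energy of -47.8 kcal/mol between the separate, relaxed molecules of the two sides, in electronic energy at B3LYP/6-31G(d)//B3LYP-D3(BJ)/def2-SVP in the gas phase. With B3LYP-D3(BJ)/def2-SVP as the reference, B3LYP/6-31G(d)//B3LYP-D3(BJ)/def2-SVP gives a barrier, counted from the separated molecules, that is 8.6 kcal/mol higher, in electronic energy in the gas phase.

What of B3LYP-D3(BJ)/def2-TZVP? This single point brings an 11.5 kcal/mol barrier above the separated molecules, in electronic energy at B3LYP-D3(BJ)/def2-TZVP//B3LYP-D3(BJ)/def2-SVP in the gas phase. With it comes a reaction energy of -44.9 kcal/mol between the separate, relaxed molecules of the two sides, in electronic energy at B3LYP-D3(BJ)/def2-TZVP//B3LYP-D3(BJ)/def2-SVP in the gas phase. With B3LYP-D3(BJ)/def2-SVP as the reference, B3LYP-D3(BJ)/def2-TZVP//B3LYP-D3(BJ)/def2-SVP gives a barrier, counted from the separated molecules, that is 5.1 kcal/mol higher, in electronic energy in the gas phase.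

A sceptic also asks what ωB97X-D/def2-TZVP brings. There the saddle point carries a 13.1 kcal/mol barrier above the separated molecules, in electronic energy at ωB97X-D/def2-TZVP//B3LYP-D3(BJ)/def2-SVP in the gas phase. The two sides stand at a reaction energy of -50.7 kcal/mol between the separate, relaxed molecules of the two sides, in electronic energy at ωB97X-D/def2-TZVP//B3LYP-D3(BJ)/def2-SVP in the gas phase. With B3LYP-D3(BJ)/def2-SVP as the reference, ωB97X-D/def2-TZVP//B3LYP-D3(BJ)/def2-SVP gives a barrier, counted from the separated molecules, that is 6.7 kcal/mol higher, in electronic energy in the gas phase.

One level remains, ωB97M-V/def2-TZVP. Its single point delivers an 11.7 kcal/mol barrier above the separated molecules, in electronic energy at ωB97M-V/def2-TZVP//B3LYP-D3(BJ)/def2-SVP in the gas phase. Alongside stands a reaction energy of -52.0 kcal/mol between the separate, relaxed molecules of the two sides, in electronic energy at ωB97M-V/def2-TZVP//B3LYP-D3(BJ)/def2-SVP in the gas phase. With B3LYP-D3(BJ)/def2-SVP as the reference, ωB97M-V/def2-TZVP//B3LYP-D3(BJ)/def2-SVP gives a barrier, counted from the separated molecules, that is 5.3 kcal/mol higher, in electronic energy in the gas phase.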